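`COc1cccc([C@H:3](C)/[CH:7]=[CH:6]\[CH:1]=[CH2:2])c1`

Two bonds are my whole job here. H3-C2 has to form and H3-C3 has to break. The reaction as drawn is `COc1cccc([C@H:3](C)/[CH:7]=[CH:6]\[CH:1]=[CH2:2])c1>>COc1cccc(/[C:3](C)=[CH:7]\[CH:6]=[CH:1]/[CH3:2])c1`. As drawn, from left to right, this step is a [1,5]-sigmatropic hydrogen shift.

I read the left side. C3 carries H3, a methyl group, the six-membered ring with its methoxy group, and the chain. The chain runs from C3 through C7, C6 and C1 to C2. C7 and C6 share a double bond. C1 and C2 share a double bond. C2 is a methylene end.

Now the right side. The former H3 is bonded to C2, which has become a methyl end. C3 holds no hydrogen there. The double bonds have moved along the chain. C3-C7 rises to a double bond. C7-C6 drops to a single bond. C6-C1 rises to a double bond. C1-C2 drops to a single bond. H3 has to travel from one end of this chain to the other. That much I can take from the drawing, and I commit to it.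

Now I need the conventions for the numbers. Energies are given in electronic energy at B3LYP-D3(BJ)/def2-SVP in the gas phase and a barrier is counted from the minimum at the reactant end of the path, unless something else is named. The bond orders are of Wiberg's kind, in the IAO basis and the charges are IAO charges.

I follow H3 along the path. Along the path the bonds change in one stage. Where does the transition state lie? 53% of the stretch of the path in which the bonds change lies before the transition state.

I look at H3 and its two carbons, C3 and C2. 51% of the way along the stretch of the path in which the bonds change, the electronic energy at B3LYP-D3(BJ)/def2-SVP in the gas phase lies 30.6 kcal/mol above the minimum at the reactant end of the path; H3-C2 measures 1.49 Å (bond order 0.40), H3-C3 measures 1.40 Å (0.50).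

How high is the climb to the transition state? The calculation finds a barrier that comes to 30.9 kcal/mol in electronic energy above the minimum at the reactant end of the path at B3LYP-D3(BJ)/def2-SVP in the gas phase. Beside it I set a barrier that comes to 35.8 kcal/mol in electronic energy above the minimum at the reactant end of the path at ωB97M-V/def2-TZVP//B3LYP-D3(BJ)/def2-SVP in the gas phase.

How far have H3-C3 and H3-C2 come at the transition state? The two forming and breaking bonds have made 50% of their change in bond order at the transition state, on average: by that measure (under 40% early, over 60% late) it is central; where it lies on the way, in per cent of the stretch, is another measure. Which of the two is further along there? H3-C3 and H3-C2 are about equally far along at the transition state.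

Do the two bonds change together or one after the other? Along the path H3-C3 and H3-C2 change together. At what point of the stretch does each bond reach the middle of its change? H3-C3 has made half of its change by 53% of the stretch of the path in which the bonds change, and H3-C2 has made half of its change by 55% of that stretch.

I go on along the path and look at H3-C2 and H3-C3 again. 97% of the way along the stretch of the path in which the bonds change, the electronic energy at B3LYP-D3(BJ)/def2-SVP in the gas phase lies 12.0 kcal/mol above the minimum at the reactant end of the path; H3-C2 measures 1.11 Å (bond order 0.90), H3-C3 measures 2.04 Å (0.05). At 97% of that stretch the path is not yet at its end: the energy there lies 18.7 kcal/mol above the minimum at the product end of the path. The step carries a -6.7 kcal/mol reaction energy in electronic energy between the minima at the two ends of the path at B3LYP-D3(BJ)/def2-SVP in the gas phase.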